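I start with the groups around the reacting atoms in this step: `CN(C)C(=O)[C@@:4]12O[C@@H:1]([CH:6]=[CH:5]1)[C:3](C(F)(F)F)=[C:9]2C(F)(F)F>>CN(C)C(=O)[c:4]1o[cH:1][c:3](C(F)(F)F)[c:9]1C(F)(F)F.[CH:5]#[CH:6]`. On the left stands a bicyclic compound with an oxygen bridge between two bridgehead carbons, C4 and C1. C4 carries the dimethylamide group; C1 carries a hydrogen. C4 is bonded to C9 and C5, and C1 is bonded to C3 and C6. C3 and C9 each carry a trifluoromethyl group and share a double bond. C5 and C6 each carry a hydrogen and share the other carbon-carbon double bond of the skeleton. Walk round the carbons and you get a six-membered ring of C1, C3, C9, C4, C5 and C6, with the oxygen bridging C1 and C4. That oxygen also closes two five-membered rings, one through C3 and C9, the other through C5 and C6.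

Now the right-hand side. One product is the furan `CN(C)C(=O)[c:4]1o[cH:1][c:3](C(F)(F)F)[c:9]1C(F)(F)F`. Its five-membered ring holds the oxygen, C4, C9, C3 and C1, which is the ring of the starting material that runs through the two trifluoromethyl carbons. The other product is acetylene, `[CH:5]#[CH:6]`, made of C5 and C6. The dimethylamide group stays on C4, and both trifluoromethyl groups stay on their carbons. The two-carbon bridge with the hydrogens is what leaves.

To get there, C4-C5 breaks and C1-C6 breaks. No new bond forms between atoms that were apart; every other change is a change of order. C4-C9 rises to a double bond, C3-C1 rises to a double bond, C9-C3 drops to a single bond, and C6-C5 rises to a triple bond. The oxygen keeps its bonds to C4 and C1.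

How high is the barrier for this loss of acetylene?

No structure was relaxed in a solvent: each number there rests on single points at the gas-phase geometries and is set against the gas phase; energies are electronic, at B3LYP-D3(BJ)/def2-SVP, the barrier counted from the minimum at the reactant end of the path; 0.5 kcal/mol or less counts as about the same. The calculation finds a barrier of 36.6 kcal/mol in the gas phase for this step. With the conductor-like model, acetonitrile lowers the barrier by 0.7 kcal/mol; toluene lowers it by 0.4 kcal/mol: the second counts as about the same as in the gas phase. With SMD, acetonitrile raises the barrier by 0.4 kcal/mol; toluene raises it by 1.0 kcal/mol: the first counts as about the same as in the gas phase. For toluene SMD leaves the barrier 1.4 kcal/mol above the conductor-like model's, the larger of the two gaps between the models. By charge is meant the IAO charge. The labelled atoms are the bridgeheads C4 and C1 and the carbons C3, C9, C5 and C6, where C4-C5 breaks, C1-C6 breaks, C4-C9 rises to a double bond, C3-C1 rises to a double bond, C9-C3 drops to a single bond and C6-C5 rises to a triple bond. The labelled atoms bear 0.16 e more charge, whatever its sign, at the transition state than at the reactant end of the path. Of every 100 steps computed alike whose labelled atoms bear over 0.10 e more charge, signs aside, at the transition state, acetonitrile in the conductor-like model lowers the barrier in 62, leaves it about the same in 21 and raises it in 17: this step is one of the 62 with the lower barrier; in SMD acetonitrile leaves this step's barrier about the same.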